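In `C[C:9](C)=[C:3]=O.FC(F)[C:6]#[CH:7]>>C[C:9]1(C)[C:3](=O)[C:6](C(F)F)=[CH:7]1` the bonds to be made are C9-C7 and C3-C6, and none of the bonds drawn on the left has to break outright: two bonds lose order. The step drawn here, read from left to right, is a [2+2] cycloaddition of a ketene with an alkyne to a cyclobutenone.

What are the two molecules? The ketene is `C[C:9](C)=[C:3]=O`. Its heavy-atom backbone runs from C9 through C3 to oxygen, with a double bond on each side of C3. C9 carries two methyl groups and no hydrogen. C3 carries nothing beyond its two double bonds. The alkyne is `[CH:7]#[C:6]C(F)F`. Its atoms C6 and C7 are joined by a triple bond; C6 bears a difluoromethyl group and C7 bears one hydrogen.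

Which atom of the ketene bonds to which atom of the alkyne? As drawn, C9, the carbon with the two methyl groups, bonds to C7, the alkyne carbon with the hydrogen. C3, the carbon with the oxygen, bonds to C6, the alkyne carbon with the difluoromethyl group. Each molecule supplies two neighbouring carbons: C9 and C3 from the ketene, C6 and C7 from the alkyne.

What becomes of the bonds already present between those pairs? C9-C3 drops to a single bond. C6-C7 drops from a triple bond to a double bond. The carbon-oxygen double bond at C3 stays as drawn, and so do the two carbon-fluorine bonds.

What is new in the product? The product `C[C:9]1(C)[CH:7]=[C:6](C(F)F)[C:3]1=O` holds a four-membered ring of carbon atoms, in the order C9, C3, C6, C7. C9 now bears four single bonds, two of them to its methyl groups. C3 is a ring ketone carbon. C6 bears the difluoromethyl group and C7 the hydrogen, on either end of the ring double bond.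

Both barriers count from the separated molecules, at B3LYP-D3(BJ)/def2-SVP, with geometries and harmonic frequencies of that level, as ideal gases at 298.15 K and 1 atm each; in this class two molecules meet at the saddle point. Added here are the changes in zero-point energy and thermal enthalpy and the entropy term, which is minus the temperature times the change in entropy. The barrier goes from 21.1 kcal/mol in electronic energy to 32.6 kcal/mol in free energy: by +11.5 kcal/mol. Two molecules become one unit at the saddle point, so free motion turns into vibration: the entropy term alone comes to +11.9 kcal/mol. 70 reactions of the class are counted: their median correction is +11.9 kcal/mol, and four of five run from +10.2 kcal/mol to +13.6 kcal/mol; here it lies inside that range. For a further reaction of the class: its electronic barrier plus 11.9 kcal/mol, margin 1.7 kcal/mol: enough in at least four of five counted reactions. This reaction's own sum, 33.0 kcal/mol, misses the computed 32.6 kcal/mol by 0.4 kcal/mol: inside the margin.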